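`CC(=O)[C:6]1([C:9](=O)[N:4]=[N+:3]=[N-:7])CCCC1`

C6, the ring carbon of `CC(=O)[C:6]1([C:9](=O)[N:4]=[N+:3]=[N-:7])CCCC1`, bears an acetyl group and the carbonyl carbon C9. C9 in turn bears an oxygen and the azide chain of N4, N3 and N7. That chain is drawn with a positive charge on N3 and a negative charge on N7, and these two charges cancel, leaving the molecule with no net charge. C6 carries no hydrogen. The carbon ring of this molecule has five members.

What stands on the other side? There are two molecules. One is `CC(=O)[C:6]1([N:4]=[C:9]=O)CCCC1`, an isocyanate. The other is `[N:3]#[N:7]`, molecular nitrogen, built from N3 and N7.

The step drawn here, read from left to right, is a Curtius rearrangement.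

Which bonds are new, and which are gone? C6-N4 forms, a new bond from the ring carbon to the nitrogen that had stood on C9. C6-C9 breaks, and the carbonyl carbon is no longer attached to the ring. N4-N3 breaks, and this cut separates the two outer nitrogens from the chain as a molecule of their own.

What do the drawn bond orders do? C9-N4 rises to a double bond. N3-N7 rises to a triple bond.

In this class one molecule becomes two; the two reaction energies told here are taken between the separate, relaxed molecules of the two sides, as the product side's energy less the reactant side's; a single level serves throughout, B3LYP-D3(BJ)/def2-SVP in the gas phase, for geometries and harmonic frequencies too; free energies are for ideal gases at 298.15 K, each species at 1 atm. In electronic energy the reaction energy is -45.4 kcal/mol, in free energy -58.1 kcal/mol: this step's correction comes to -12.7 kcal/mol. -11.0 kcal/mol is the entropy term by itself: splitting one molecule into two trades vibration for translation and rotation; beside the entropy term stands -1.7 kcal/mol of zero-point energy and thermal enthalpy. Whatever the class, over 8,144 computed steps in which one molecule becomes two, the largest with 24 non-hydrogen atoms, the median correction is -15.1 kcal/mol, four in five from -17.1 kcal/mol to -13.3 kcal/mol; without a class to go by, the estimate is the electronic reaction energy less 15.1 kcal/mol, give or take 2.0 kcal/mol. The margin is too narrow for some kinds of splitting, though, which take off about 18 kcal/mol. Among 224 counted steps of this class the median correction is -12.7 kcal/mol; -13.3 kcal/mol to -12.0 kcal/mol holds four in five; this step's own correction lies inside that range. The class's rule gives a further step's reaction energy in free energy as its electronic reaction energy less 12.7 kcal/mol, give or take 0.7 kcal/mol (how far that range reaches from its median); it is the correction's spread that the margin measures: how accurate the reaction energy is at this level is another matter. On this step, by the count of molecules alone, -45.4 kcal/mol less 15.1 kcal/mol gives -60.5 kcal/mol, 2.4 kcal/mol from the computed -58.1 kcal/mol: outside the count's margin of 2.0 kcal/mol. The class's rule on this step: -45.4 kcal/mol less 12.7 kcal/mol gives -58.1 kcal/mol, which is the computed value to the tenth; the nearer estimate is the class's. For steps of this kind the more reliable ωB97M-V/def2-TZVP puts the electronic reaction energy about 9 kcal/mol lower than B3LYP-D3(BJ)/def2-SVP does, which would make it about -54 kcal/mol for this step.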